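Let us put the step on the board and look at it unhurriedly: `CC[C:2](=O)[O:8]/[CH:1]=[N:7]/C1CCC1>>CC[C:2](=O)[N:7](C1CCC1)[CH:1]=[O:8]`. The forecaster reasoned that the propanoyl group should migrate from oxygen to nitrogen. The step drawn here, read from left to right, is a Mumm rearrangement.

We can read the drawing for ourselves. C2 is the propanoyl carbon and it carries O8. O8 is joined to C1, and C1 is double-bonded to N7, which bears the cyclobutyl group. N7-C2 forms and O8-C2 breaks, while C1-O8 rises to a double bond and C1-N7 drops to a single bond. In the product, N7 carries the propanoyl group, the formyl group and the cyclobutyl group.

Now let us follow the forecaster up the climb. The forecaster expected a tight ring through N7, C1, O8 and C2 to cost energy. It assumed that the imine nitrogen would be no strong nucleophile. The ester carbonyl should be activated by the imidate oxygen, which should ease the attack. The forecaster argued that a concerted path would leave no charge separation to pay for. The imide product should lie clearly downhill of the reactant, and that drop should pull the barrier down as well. The forecaster concluded with a single figure for the climb.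

The same ring gave it a picture of the top of that climb. The forecaster argued that the tight ring should force both partial bonds to develop at once, and it concluded that the transition state would be central. The forecaster pictured O8-C2 stretched out from an ordinary ester single bond, and it expected the forming N7-C2 to stay a little longer than that.

Now we turn to the calculation. Unless something else is named, an energy here is an electronic energy at ωB97M-V/def2-TZVP on geometries from B3LYP-D3(BJ)/def2-SVP in the gas phase and a barrier is counted from the reactant at its lowest located minimum. We find a saddle point with a single imaginary frequency of 361i cm-1. For the climb to it we have a barrier that comes to 24.9 kcal/mol in electronic energy above the reactant at its lowest located minimum at ωB97M-V/def2-TZVP//B3LYP-D3(BJ)/def2-SVP in the gas phase. The blind forecast of 28.0 kcal/mol for the barrier in electronic energy above the reactant at its lowest located minimum at ωB97M-V/def2-TZVP//B3LYP-D3(BJ)/def2-SVP in the gas phase turned out 3.1 kcal/mol too high. The overall step comes out with a -12.2 kcal/mol reaction energy in electronic energy between the reactant and the product, each at its lowest located minimum at ωB97M-V/def2-TZVP//B3LYP-D3(BJ)/def2-SVP in the gas phase.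

Next we go to the geometry, starting on the bond that breaks, with O8-C2 at 1.39 Å at the reactant end of the path. Then comes O8-C2 at 1.80 Å at the transition state. The forecast of 1.85 Å for O8-C2 turned out 0.05 Å too long, which counts as a hit. The new bond has N7-C2 at 1.94 Å. The forecast of 1.95 Å for N7-C2 turned out 0.01 Å too long, which counts as a hit. At the other end of the path stands N7-C2 at 1.42 Å at the product end of the path.

Let us look at the electrons next. The charges are IAO charges and the bond orders are of Wiberg's kind, in the IAO basis, at B3LYP-D3(BJ)/def2-SVP. The two bonds that we drew as forming and breaking carry N7-C2 with a bond order of 0.40 at the transition state and O8-C2 with a bond order of 0.45. The pair around C1 shows C1-O8 with a bond order of 1.33 and C1-N7 with a bond order of 1.58. On the oxygen we write -0.32 e on O8 at the reactant end of the path, then -0.44 e on O8 at the transition state. The nitrogen carries -0.32 e on N7 at the reactant end of the path, then -0.29 e on N7 at the transition state. The propanoyl carbon carries 0.53 e on C2 at the reactant end of the path, then 0.50 e on C2 at the transition state.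

How far have the bonds come at the top? N7-C2 stands at 37% of its change in bond order, and O8-C2 stands at 54% of its change in bond order. On average the two forming and breaking bonds stand at 45% of their change in bond order, and the step has a synchronicity of 0.81 at the transition state. The blind forecast that the transition state would be central holds: the saddle point is central.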